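`C[C@H:1]1[CH:5]=[C:2]([N+](=O)[O-])[O:8]1`

A methyl group and a hydrogen sit on C1, and a nitro group sits on C2, in the four-membered ring of `C[C@H:1]1[CH:5]=[C:2]([N+](=O)[O-])[O:8]1>>C/[CH:1]=[CH:5]/[C:2]([N+](=O)[O-])=[O:8]`. The step drawn here, read from left to right, is a four-electron ring opening of a 2H-oxete. The ring of the reactant runs from C1 to C5, on to C2, on to O8 and back to C1. A double bond joins C5 and C2, and the other three ring bonds are single. C1 is the saturated ring carbon and the stereocentre of the molecule: beyond its two ring bonds it carries the methyl group and its hydrogen. C5 carries a hydrogen as its one substituent. C2 is bonded to the ring oxygen O8 and to the nitrogen of the nitro group. O8 bears no substituent and links the two ring carbons C1 and C2. The nitro group is drawn with a positive charge on nitrogen and a negative charge on one oxygen, on both sides of the arrow, and the molecule as a whole is neutral. O8-C1 breaks, and this opens the ring to a chain. O8-C2 rises to a double bond, so O8 is now a carbonyl oxygen on C2, and C2 still bears the nitro group. C2-C5 drops to a single bond. C1-C5 rises to a double bond, drawn trans, with the methyl group on C1 and C2 on C5 on opposite sides. The stereocentre at C1 is gone. Electronic energies in the gas phase, barriers from the reactant at its lowest located minimum; both levels on geometries from B3LYP-D3(BJ)/def2-SVP. This step's barrier reads 25.6 kcal/mol at M06-2X/def2-TZVP and 22.7 kcal/mol at ωB97M-V/def2-TZVP, a move by -2.9 kcal/mol. The 206 steps of its class computed alike show -2.7 kcal/mol in the median for that change, eight of ten between -3.1 kcal/mol and -2.3 kcal/mol: this step lies inside that span. Add the class's median to a barrier at M06-2X/def2-TZVP: in eight of ten or more of these steps the sum lay within 0.4 kcal/mol of the barrier at ωB97M-V/def2-TZVP; on a next step of the class allow for as much. This step's own sum, 22.9 kcal/mol, misses its barrier at ωB97M-V/def2-TZVP by 0.2 kcal/mol: within the allowance.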